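`C[S@@:8](=[O:7])[C@:6](C)(C=O)[CH3:9]`

Straight from the drawing: S8 carries the oxygen O7 and a methyl group, and its third bond goes to C6, a quaternary carbon bearing an aldehyde group and two methyl groups, one of which is C9. The reaction as drawn: `C[S@@:8](=[O:7])[C@:6](C)(C=O)[CH3:9]>>C[S:8][OH:7].C[C:6](C=O)=[CH2:9]`. As drawn, from left to right, this step is a sulfoxide syn elimination. The left side is one molecule, the sulfoxide `C[S@@](=O)C(C)(C)C=O`. The right side is two molecules: methanesulfenic acid `C[S:8][OH:7]` and methacrolein `[CH2:9]=[C:6](C)C=O`. H9 starts as one of the three hydrogens on the methyl carbon C9, and O7 carries it on the product side. The H9-C9 bond breaks. The C6-S8 bond breaks as well, which separates the sulfur fragment from the carbon skeleton. H9-O7 is the new bond. C9-C6 rises to a double bond, with C9 as its methylene end and C6 bearing the aldehyde group. The sulfur-oxygen bond is drawn double on the left and single on the right.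

For both reaction energies the reactant side's energy is taken off the product side's: a difference between the separate, relaxed molecules of the two sides; throughout this class one molecule becomes two; the geometries, the harmonic frequencies and the energies all come from one level, B3LYP-D3(BJ)/def2-SVP in the gas phase. For this step the calculation gives a reaction energy of 8.5 kcal/mol in electronic energy and of 6.5 kcal/mol with zero-point energy: its correction is -2.0 kcal/mol. Zero-point energy is what vibrations hold even at absolute zero; two molecules made from one have fewer vibrations together than the one had. Whatever the class, over 8,144 computed steps in which one molecule becomes two, the largest with 24 non-hydrogen atoms, the corrections centre on a median of -3.8 kcal/mol, with four in five between -5.0 kcal/mol and -2.4 kcal/mol; for any such step of a class not counted here: take 3.8 kcal/mol off its electronic reaction energy; margin 1.4 kcal/mol. -2.9 kcal/mol is the median correction of 93 counted steps of this one class; four in five of them lie from -3.2 kcal/mol to -2.5 kcal/mol; this step lies over that range. The reaction energy with zero-point energy of a further step of this class is estimated by its electronic reaction energy less 2.9 kcal/mol, the margin being 0.4 kcal/mol, that range's farthest reach from its median; a margin here is on the correction alone, not on the reaction energy's own accuracy. For this step the count of molecules alone leads to 4.7 kcal/mol, the calculation to 6.5 kcal/mol: a gap of 1.8 kcal/mol, outside the count's margin of 1.4 kcal/mol. With the class's median instead, 8.5 kcal/mol less 2.9 kcal/mol makes 5.6 kcal/mol, 0.9 kcal/mol away from the computed 6.5 kcal/mol, outside the class's margin of 0.4 kcal/mol; of the two the class's rule lands nearer.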